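In `C[C@H:6]1[CH:9]=[C:4](c2ccc(Cl)cc2)[CH2:8][C:5](=O)[O:1]1` the six ring atoms are O1, C5, C8, C4, C9 and C6. C6 carries a methyl group and one hydrogen and is bonded to the ring oxygen O1; it is the one stereocentre of the molecule. C5 carries the carbonyl oxygen, so C5, O1 and that oxygen make up an ester group closed into the ring. C8 is a methylene between C5 and C4. C4 carries a para-chlorophenyl group and stands in the one carbon-carbon double bond of the ring, C4-C9. C9 carries a single hydrogen and is joined to C6.

What comes out of this ring? The products are `C/[CH:6]=[CH:9]/[C:4](c1ccc(Cl)cc1)=[CH2:8]` and `O=[C:5]=[O:1]`. Carbon dioxide takes C5, O1 and the carbonyl oxygen. The four carbons left, C6, C9, C4 and C8, stay in one open chain, with the methyl group on C6 at one end, the methylene C8 at the other, and the para-chlorophenyl group on C4, an inner carbon of the diene. The C9-C6 double bond is drawn with the methyl group and C4 trans to each other.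

Which bonds have to change? C8-C5 breaks and C6-O1 breaks; these two bonds are all that tie the ester unit to the carbon chain. C4-C9 drops to a single bond. C8-C4 rises to a double bond, and C9-C6 rises to a double bond, which gives the diene. O1-C5 rises to a double bond, the second carbon-oxygen double bond of carbon dioxide. Go round the drawn ring and each of its six bonds is on this list.

Which bonds stay as drawn? No hydrogen moves: C8 keeps two, C9 keeps one and C6 keeps one. The link from C4 to the aryl ring, the link from C6 to the methyl group and the carbonyl double bond on C5 all remain in the products.

How much energy does it take to reach the saddle point of this change?

Each number in a solvent rests on single points at the gas-phase geometries, in electronic energy at B3LYP-D3(BJ)/def2-SVP, and is set against the gas phase; the barrier is counted from the minimum at the reactant end of the path; up to 0.5 kcal/mol counts as about the same. The calculation finds a barrier of 31.3 kcal/mol in the gas phase. Acetonitrile lowers the barrier by 2.9 kcal/mol in the conductor-like model and lowers it by 1.9 kcal/mol in SMD. Toluene lowers the barrier by 1.4 kcal/mol in the conductor-like model and lowers it by 0.6 kcal/mol in SMD. Acetonitrile leaves the barrier 1.5 kcal/mol below where toluene leaves it, both in the conductor-like model.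

By charge is meant the IAO charge. The labelled atoms are O1, C5, C8, C4, C9 and C6, the atoms of the drawn ring: C8-C5 and C6-O1 break, C8-C4, C9-C6 and O1-C5 each rise to a double bond, and C4-C9 drops to a single bond. The labelled atoms bear 0.22 e more charge, whatever its sign, at the transition state than at the reactant end of the path. In every 100 steps computed alike whose labelled atoms bear over 0.10 e more charge, signs aside, at the transition state, acetonitrile in the conductor-like model lowers the barrier in 64, raises it in 15 and leaves it about the same in 21: this step belongs to the 64 with the lower barrier; in SMD acetonitrile lowers this step's barrier.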